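A: Start at the reactant end, with every bond still as drawn. The reactant is `c1ccc(/[CH:1]=[CH:3]/[CH2:2][O:4][C:9]#[N:8])nc1`. A pyridine ring carries the alkene carbon C1, C1 is doubly bonded to C3, C3 is joined to the methylene carbon C2, and C2 holds the oxygen O4 of a cyanate group, in which C9 is triply bonded to N8.

B: And the product?

A: It is `c1ccc([C@H:1]([N:8]=[C:9]=[O:4])[CH:3]=[CH2:2])nc1`. N8 now sits on C1 as the nitrogen of an isocyanate group, and the alkene has moved to the other side of C3.

B: Then list the changes, bond by bond.

A: N8-C1 forms. O4-C2 breaks. C2-C3 rises to a double bond, and C3-C1 drops to a single bond. Within the migrating group, C9-O4 rises to a double bond, while N8-C9 goes from triple to double.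

B: Count the reacting atoms round: C1, C3, C2, O4, C9, N8. Six of them, so the reacting atoms form a ring of six at the transition state. What is open, then?

A: Three things. Where on the path does the transition state lie? How high is the barrier? And do the forming bond and the breaking bond change as a pair or one after the other?

B: Before any number, fix the conventions.

A: For the bonds, by bond order is meant the Wiberg bond order in the IAO basis. For the energies, what follows is electronic energy at B3LYP-D3(BJ)/def2-SVP in the gas phase wherever nothing else is named, with each barrier counted from the minimum at the reactant end of the path.

B: Good. Take a point on the way up, and look at the two ends of the allyl unit, the oxygen at C2 and the nitrogen opposite C1.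

A: The calculation finds that at 25% of the stretch of the path in which the bonds change the electronic energy at B3LYP-D3(BJ)/def2-SVP in the gas phase is 13.2 kcal/mol above the minimum at the reactant end of the path, with N8-C1 at 2.54 Å (bond order 0.13), O4-C2 at 2.01 Å (0.36).

B: Where is the top from there?

A: On the same scale, the transition state lies at 29% of the stretch of the path in which the bonds change.

B: And the height of the climb?

A: The path's own value is a 13.3 kcal/mol barrier in electronic energy above the minimum at the reactant end of the path at B3LYP-D3(BJ)/def2-SVP in the gas phase. A single-point energy on the same geometries gives an 18.5 kcal/mol barrier in electronic energy above the minimum at the reactant end of the path at ωB97M-V/def2-TZVP//B3LYP-D3(BJ)/def2-SVP in the gas phase.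

B: Now the sequence of the two sigma bonds. What does the computed path say?

A: As for that, along the path O4-C2 changes before N8-C1.

B: Is there a resting place anywhere between the two events?

A: In the computed profile, the path runs in one stage.

B: Then go to the product end. Look at the same two contacts again, the nitrogen at C1 and the oxygen that started on C2, and at the energy there.

A: Close to the end of the stretch, at 98% of the stretch of the path in which the bonds change the electronic energy at B3LYP-D3(BJ)/def2-SVP in the gas phase is 15.8 kcal/mol below the minimum at the reactant end of the path, with N8-C1 at 1.51 Å (bond order 0.89), O4-C2 at 3.00 Å (0.01).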